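Consider `F[C:9]([CH:4]=[CH2:8])=[CH2:7].C/[N:2]=[CH:5]/c1ccncc1>>C[N:2]1[CH2:8][CH:4]=[C:9](F)[CH2:7][C@H:5]1c1ccncc1`. As drawn, the diene `[CH2:8]=[CH:4][C:9](=[CH2:7])F` has its fluorine on C9, an inner carbon, and C7, the methylene end beside C9, is one of the atoms that must take a new bond. The other inner carbon, C4, bears a hydrogen, and C8 beyond it is the second methylene end. In the heterodienophile `C/[N:2]=[CH:5]/c1ccncc1`, N2 bears a methyl group, and C5 bears a hydrogen and a pyridine ring. The pyridine ring therefore stands directly on a reacting atom, the methyl group stands on the other, and the fluorine stands one atom away from the new bond at C7.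

As drawn, from left to right, this step is a hetero-Diels-Alder reaction of a diene with a heterodienophile.

Two bonds form, C7-C5 and C8-N2, and each joins an end of the diene to an end of the heterodienophile. C9-C4 rises to a double bond. C7-C9, C4-C8 and C5-N2 each drop to a single bond. The product is a six-membered ring of N2, C8, C4, C9, C7 and C5, with the fluorine still on C9 and the pyridine ring still on C5. At the endo saddle point, the reacting atoms form a ring of six atoms. That saddle point and the minima on both sides were optimised at B3LYP-D3(BJ)/def2-SVP, and each other level discussed here is a single-point energy on those structures.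

Two questions are open. How high is the barrier at each level, and how far does the number differ from one level to another? Unless the sentence names something else, read every energy as electronic energy at B3LYP-D3(BJ)/def2-SVP in the gas phase and every barrier as measured from the separated molecules. The starting figure for this step is a 17.2 kcal/mol barrier above the separated molecules, in electronic energy at B3LYP-D3(BJ)/def2-SVP in the gas phase. The first single point brings a 21.0 kcal/mol barrier above the separated molecules, in electronic energy at M06-2X/6-311+G(d,p)//B3LYP-D3(BJ)/def2-SVP in the gas phase. A second basis set brings a 22.8 kcal/mol barrier above the separated molecules, in electronic energy at M06-2X/def2-TZVP//B3LYP-D3(BJ)/def2-SVP in the gas phase. The third single point yields a 23.6 kcal/mol barrier above the separated molecules, in electronic energy at ωB97M-V/def2-TZVP//B3LYP-D3(BJ)/def2-SVP in the gas phase. The fourth yields a 24.4 kcal/mol barrier above the separated molecules, in electronic energy at ωB97X-D/def2-TZVP//B3LYP-D3(BJ)/def2-SVP in the gas phase.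

What, then, separates the two sides of the step? The starting figure here is a reaction energy of -30.7 kcal/mol between the separate, relaxed molecules of the two sides, in electronic energy at B3LYP-D3(BJ)/def2-SVP in the gas phase. The first single point brings a reaction energy of -32.5 kcal/mol between the separate, relaxed molecules of the two sides, in electronic energy at M06-2X/6-311+G(d,p)//B3LYP-D3(BJ)/def2-SVP in the gas phase. The second brings a reaction energy of -30.5 kcal/mol between the separate, relaxed molecules of the two sides, in electronic energy at M06-2X/def2-TZVP//B3LYP-D3(BJ)/def2-SVP in the gas phase. The third yields a reaction energy of -31.6 kcal/mol between the separate, relaxed molecules of the two sides, in electronic energy at ωB97M-V/def2-TZVP//B3LYP-D3(BJ)/def2-SVP in the gas phase. The fourth yields a reaction energy of -31.7 kcal/mol between the separate, relaxed molecules of the two sides, in electronic energy at ωB97X-D/def2-TZVP//B3LYP-D3(BJ)/def2-SVP in the gas phase.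

Now the shifts of the barrier, taken in the same order. For the first single point, set against B3LYP-D3(BJ)/def2-SVP, M06-2X/6-311+G(d,p)//B3LYP-D3(BJ)/def2-SVP raises the barrier, counted from the separated molecules, by 3.8 kcal/mol; both barriers are in electronic energy in the gas phase. For the second, set against B3LYP-D3(BJ)/def2-SVP, M06-2X/def2-TZVP//B3LYP-D3(BJ)/def2-SVP raises the barrier, counted from the separated molecules, by 5.6 kcal/mol; both barriers are in electronic energy in the gas phase. For the third, set against B3LYP-D3(BJ)/def2-SVP, ωB97M-V/def2-TZVP//B3LYP-D3(BJ)/def2-SVP raises the barrier, counted from the separated molecules, by 6.4 kcal/mol; both barriers are in electronic energy in the gas phase. And for the fourth, set against B3LYP-D3(BJ)/def2-SVP, ωB97X-D/def2-TZVP//B3LYP-D3(BJ)/def2-SVP raises the barrier, counted from the separated molecules, by 7.2 kcal/mol; both barriers are in electronic energy in the gas phase.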